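In the reaction as drawn, `C/[CH:6]=[CH:8]/[CH:1]=[CH2:5].CC1(C)CC(C)(C)[C:3]1=[S:7]>>CC1(C)CC(C)(C)[C:3]12[CH2:5][CH:1]=[CH:8][C@@H:6](C)[S:7]2`, a methyl group sits on C6, one end of the diene, and the other end, C5, is a methylene end; on the other partner, C3 stands between two ring carbons that each carry two methyl groups. As drawn, from left to right, this step is a hetero-Diels-Alder reaction of a diene with a thiocarbonyl compound. The diene `[CH2:5]=[CH:1]/[CH:8]=[CH:6]/C` is an open chain of five carbons whose double bonds are C5-C1 and C8-C6. The thiocarbonyl compound `CC1(C)CC(C)(C)[C:3]1=[S:7]` is built on a four-membered ring of carbons, in which the remaining ring atom is a methylene carbon, and S7 stands outside the ring, doubly bonded to C3. The product is `C[C@@H:6]1[CH:8]=[CH:1][CH2:5][C:3]2([S:7]1)C(C)(C)CC2(C)C`. Two bonds are new in it: C5-C3 forms between the methylene end and the thiocarbonyl carbon, and C6-S7 forms between the methyl-bearing end and the sulfur. C3-S7 drops to a single bond, C5-C1 drops to a single bond, C8-C6 drops to a single bond, and C1-C8 rises to a double bond. The new six-membered ring runs through C3, C5, C1, C8, C6 and S7, and C3 is the spiro centre it shares with the four-membered ring. C6 bears a hydrogen and the methyl group and is drawn with a defined configuration. The two levels differ in how the energy is computed, not in the structures: the geometries are those of B3LYP-D3(BJ)/def2-SVP; the comparison is of electronic energies in the gas phase; by reaction energy is meant the difference between the separate, relaxed molecules of the two sides. From M06-2X/def2-TZVP to ωB97M-V/def2-TZVP this step's reaction energy goes from -29.4 kcal/mol to -31.8 kcal/mol, a shift of -2.4 kcal/mol. Within the class, over 160 counted steps, the median shift is -2.8 kcal/mol and eight of ten fall between -4.3 kcal/mol and -1.4 kcal/mol; among those counted, this step lies inside that span. On a further step of the class, take 2.8 kcal/mol off its reaction energy at M06-2X/def2-TZVP to estimate the one at ωB97M-V/def2-TZVP, give or take 1.5 kcal/mol, that span's farthest reach from its median; that margin is on the change of level alone; the margin, 1.5 kcal/mol, is more than half of the median's 2.8 kcal/mol: the rule tells which way the reaction energy shifts rather than by how much. Worked on this step, -29.4 kcal/mol less 2.8 kcal/mol makes -32.2 kcal/mol, against -31.8 kcal/mol at ωB97M-V/def2-TZVP; the difference, 0.4 kcal/mol, is inside the margin; taken over unchanged, the value at M06-2X/def2-TZVP would lie 2.4 kcal/mol from the one at ωB97M-V/def2-TZVP.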